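Bonds to make and break in `COC(=O)C[NH2+:9][BH3-:6].C[C:4](C(F)(F)F)=[O:2]>>COC(=O)C[NH:9][BH2:6].C[C@@H:4](C(F)(F)F)[OH:2]`: H9-O2 and H6-C4 form, H9-N9 and B6-H6 break. Reading the left side carefully, N9 carries H9, a second hydrogen, a methylene carbon and B6, and it is drawn with a positive formal charge. B6 carries N9 and three hydrogens, one of them H6, and is drawn with a negative formal charge. The methylene carbon links N9 to the methyl ester group, whose atoms bear no labels. The other molecule is a ketone: C4 is double-bonded to O2 and carries a methyl group and a trifluoromethyl group.

Now the bookkeeping, atom by atom. H6 goes from B6 to C4, and H9 goes from N9 to O2. C4-O2 drops to a single bond, so the ketone becomes an alcohol, drawn with one configuration at C4. On the right side, N9 keeps one hydrogen and B6 keeps two, and the formal charges are gone. Both hydrogen transfers belong to the same step: N9 and B6 give up H9 and H6, while O2 and C4 receive them. What is left to ask: how high is the saddle point of this step?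

No structure was relaxed in a solvent: each number there rests on single points at the gas-phase geometries and is set against the gas phase; energies are electronic, at B3LYP-D3(BJ)/def2-SVP, the barrier counted from the complex of the two partners; 0.5 kcal/mol or less counts as about the same. The calculation finds a barrier of 7.5 kcal/mol in the gas phase. The hydrogens in transit at this saddle point are H9 and H6. The conductor-like model raises the barrier by 2.2 kcal/mol in acetonitrile and raises it by 1.2 kcal/mol in toluene. C4 carries its methyl and trifluoromethyl groups on both sides of the arrow. SMD raises the barrier by 3.6 kcal/mol in acetonitrile and raises it by 1.6 kcal/mol in toluene. The ester group is attached through the methylene carbon to N9. The two continuum models part most for acetonitrile: SMD gives a barrier 1.4 kcal/mol higher than the conductor-like model. The charges are IAO charges. The named atoms are the hydrogens H9 and H6, the ketone's O2 and C4, and N9 and B6 of the other molecule; at them H9-N9 and B6-H6 break, H9-O2 and H6-C4 form, and C4-O2 drops to a single bond. At the transition state the named atoms bear 0.12 e less charge, signs aside, than at the reactant end of the path. In every 100 steps computed alike whose named atoms bear over 0.10 e less charge, signs aside, at the transition state, acetonitrile in the conductor-like model lowers the barrier in 31, raises it in 34 and leaves it about the same in 35: this step belongs to the 34 with the higher barrier; in SMD acetonitrile raises this step's barrier.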